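`C[B:9](C)[CH2:7][C:6](c1ccc(C(F)(F)F)cc1)=[O:1]`

B9-O1 has to form and B9-C7 has to break in `C[B:9](C)[CH2:7][C:6](c1ccc(C(F)(F)F)cc1)=[O:1]>>C[B:9](C)[O:1][C:6](c1ccc(C(F)(F)F)cc1)=[CH2:7]`. As drawn, from left to right, this step is a 1,3-shift of boron from carbon to oxygen in an alpha-boryl ketone.

Left side, for my own later reading: the reactant is a ketone. O1 is the carbonyl oxygen, double-bonded to C6. C6 has two carbon neighbours besides, the methylene carbon C7 and an aromatic ring, and that ring carries a trifluoromethyl group para to C6. C7 has two hydrogens, and its remaining bond goes to B9. B9 has three carbon neighbours: C7 and two methyl groups. That makes boron three-coordinate as drawn, and O1 has no bond to it on this side.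

Right side: the product has the boron on oxygen. B9 has O1 as its third neighbour, beside the two methyl groups, and O1 now bridges B9 and C6. C6-O1 drops to a single bond. C7-C6 rises to a double bond. C7 is now a terminal methylene whose only heavy-atom partner is C6. C6 is an alkene carbon bearing O1 and the aromatic ring, and it has no hydrogen on either side.

One molecule stands on each side, with the same atoms, so the two are isomers, and neither carries a formal charge. Written as a chain, the reactant runs B9, C7, C6, O1, and the product runs C7, C6, O1, B9.

Each reaction energy is taken between the reactant and the product, each at its lowest located minimum; all energies are electronic energies in the gas phase; only the level of the energy changes: the geometries are those of B3LYP-D3(BJ)/def2-SVP. At M06-2X/def2-TZVP this step's reaction energy is -19.0 kcal/mol; at ωB97M-V/def2-TZVP it is -16.2 kcal/mol, a shift of +2.8 kcal/mol. In this class, with 68 steps counted, shifts run from +2.5 kcal/mol to +3.6 kcal/mol in eight cases of ten, with a median of +2.8 kcal/mol; this step is among those counted and lies inside that span. Given a further step of the class, the estimate of the reaction energy at ωB97M-V/def2-TZVP is the value at M06-2X/def2-TZVP plus 2.8 kcal/mol, with a margin of 0.8 kcal/mol (how far the span above reaches from its median); what the margin covers is the shift's spread among the counted steps, not the error of either level. On this step -19.0 kcal/mol plus 2.8 kcal/mol gives -16.2 kcal/mol, which is the value computed at ωB97M-V/def2-TZVP to the tenth.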